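What happens in this reaction, bond by bond, and how high is the barrier?

Let us start from the drawing: `F[C@H:5]([CH:7]=[CH2:3])[C@@H:9](F)[CH:4]=[CH2:2]>>F/[CH:5]=[CH:7]\[CH2:3][CH2:2]/[CH:4]=[CH:9]/F`. One fluorine sits on C5 and another on C9, and those two carbons are bonded to each other. Next to C5 stands C7, double-bonded to the methylene end C3. Next to C9 stands C4, double-bonded to the methylene end C2. So the two fluorine-bearing carbons lie in the middle of the chain, and the two methylene groups lie at its ends. On the right of the arrow, C3 and C2 are joined, C5 and C9 are apart, and each fluorine sits on an alkene carbon. The new bond is C3-C2, and C5-C9 breaks. C7-C5 rises to a double bond, C9-C4 rises to a double bond, C3-C7 drops to a single bond and C4-C2 drops to a single bond.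

The step drawn here, read from left to right, is a Cope rearrangement.

From these structures the forecaster reasoned that two fluorines on C5 and C9 would weaken the bond between them, and that the barrier would be lower than in the parent without fluorine. It expected C5-C9 to stretch before C3-C2 had closed to a comparable degree. The forecaster argued that fluorines on alkene carbons should stabilise the product, so the transition state should lie early. The forecaster pictured a single stage through one transition state, with no intermediate.

Now for the calculation. Here the level is B3LYP-D3(BJ)/def2-SVP in the gas phase, energies are told in electronic energy and a barrier is measured from the minimum at the reactant end of the path, save where something else is named. By bond order is meant the Wiberg bond order in the IAO basis. In the calculation the reacting atoms form a ring of six atoms at the transition state, in a chair.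

Watch C3-C2 and C5-C9 along the path. At 50% of the stretch of the path in which the bonds change, the electronic energy at B3LYP-D3(BJ)/def2-SVP in the gas phase is 33.2 kcal/mol above the minimum at the reactant end of the path, with C3-C2 at 2.11 Å (bond order 0.43), C5-C9 at 2.03 Å (0.48).

Where does the transition state lie? 51% of the stretch of the path in which the bonds change lies before the transition state. The blind forecast that the transition state would be early does not hold: the two forming and breaking bonds have made 49% of their change in bond order at the transition state, on average: by that measure (under 40% early, over 60% late) it is central; where it lies on the way, in per cent of the stretch, is another measure.

How high is the climb to it? It comes out as a barrier that comes to 39.9 kcal/mol in electronic energy above the minimum at the reactant end of the path at ωB97M-V/def2-TZVP//B3LYP-D3(BJ)/def2-SVP in the gas phase. Beside it stands a barrier that comes to 33.3 kcal/mol in electronic energy above the minimum at the reactant end of the path at B3LYP-D3(BJ)/def2-SVP in the gas phase. The blind forecast of 28.0 kcal/mol for the barrier in electronic energy above the minimum at the reactant end of the path at B3LYP-D3(BJ)/def2-SVP in the gas phase turned out 5.3 kcal/mol too low.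

Do C5-C9 and C3-C2 change one after the other, or in step? C5-C9 is half changed at 50% of the stretch of the path in which the bonds change, and C3-C2 is half changed at 53% of that stretch. The blind forecast that C5-C9 would change before C3-C2 along the path stays open: the calculation does not settle it.

Now the course of the bond changes as a whole. The forecast that the path would run in one stage holds: along the path the bonds change in one stage.

Then look again at C3-C2 and C5-C9. At 75% of the stretch of the path in which the bonds change, the electronic energy at B3LYP-D3(BJ)/def2-SVP in the gas phase is 24.4 kcal/mol above the minimum at the reactant end of the path, with C3-C2 at 1.85 Å (bond order 0.78), C5-C9 at 2.27 Å (0.17). At 75% of that stretch the path is not yet at its end: the energy there lies 26.4 kcal/mol above the minimum at the product end of the path. The step has a -2.0 kcal/mol reaction energy in electronic energy between the minima at the two ends of the path at B3LYP-D3(BJ)/def2-SVP in the gas phase.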